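Bonds to make and break, read off `COC(=O)OC[C:5]#[CH:3].C[S:6][OH:9]>>COC(=O)OC/[CH:5]=[CH:3]/[S@:6](C)=[O:9]`: C5-H9 and C3-S6 are new on the product side, and O9-H9 is gone. As drawn, from left to right, this step is a syn addition of a sulfenic acid to an alkyne over five centres, giving the vinyl sulfoxide.

Left side. The alkyne `[CH:3]#[C:5]COC(=O)OC` is methyl propargyl carbonate: its terminal carbon C3 carries one hydrogen of its own, and the inner alkyne carbon C5 carries a methylene group tied through oxygen to the methyl carbonate. The other reactant, `C[S:6][OH:9]`, is methanesulfenic acid: S6 holds a methyl group and O9, and O9 holds H9.

Right side. The vinyl sulfoxide `COC(=O)OC/[CH:5]=[CH:3]/[S@:6](C)=[O:9]` is one molecule holding every atom of both reactants. C5-C3, drawn triple in the alkyne, is drawn double here. C5 now holds the former H9 and the methylene group, and C3 holds its own hydrogen and S6. S6 is a sulfoxide sulfur bonded to its methyl group, to C3 and to O9, and the sulfur-oxygen bond, single in the acid, is drawn double. The drawing gives S6 a defined configuration. Across the double bond, S6 and the methylene group stand trans, which puts H9 and S6 on the same side.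

By reaction energy is meant the difference between the separate, relaxed molecules of the two sides; the comparison is of electronic energies in the gas phase; the two levels differ in how the energy is computed, not in the structures: the geometries are those of B3LYP-D3(BJ)/def2-SVP. From B3LYP/def2-SVP to B3LYP-D3(BJ)/def2-SVP this step's reaction energy goes from -22.2 kcal/mol to -28.2 kcal/mol, a shift of -6.0 kcal/mol. Within the class, over 289 counted steps, shifts run from -9.7 kcal/mol to -5.6 kcal/mol in eight cases of ten, with a median of -7.2 kcal/mol; among those counted, this step lies inside that span. On a further step of the class, take 7.2 kcal/mol off its reaction energy at B3LYP/def2-SVP to estimate the one at B3LYP-D3(BJ)/def2-SVP, give or take 2.5 kcal/mol (how far that span reaches from its median); the margin tells how well the one level can stand in for the other in this class, not how accurate either is. Worked on this step, -22.2 kcal/mol less 7.2 kcal/mol makes -29.4 kcal/mol, where B3LYP-D3(BJ)/def2-SVP gives -28.2 kcal/mol, a gap of 1.2 kcal/mol, inside the margin.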